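Let us begin with what the forecaster could see: the structures, which bonds change, the level and the medium. It could see no number of the calculation. So we put on the board only what it had, `CO/[CH:6]=[CH:9]/[CH:7]=[CH:1]/CCC/[CH:2]=[CH:4]/C>>CO[C@H:6]1[C@@H:4](C)[C@@H:2]2CCC[C@H:1]2[CH:7]=[CH:9]1`.

The step drawn here, read from left to right, is an intramolecular Diels-Alder reaction.

We read the drawing along the chain. A methoxy group sits on C6, and the diene runs through C6, C9, C7 and C1. Three methylene carbons lead from C1 to C2, and the alkene between C2 and C4 carries a methyl group on C4. Two bonds form, C1-C2 and C6-C4. C1-C2 closes a five-membered ring, made of C1, C2 and the three carbons of the tether. C6-C4 closes a six-membered ring, made of C6, C4, C2, C1, C7 and C9. In the product C1-C7, C9-C6 and C2-C4 are drawn as single bonds, and C7-C9 rises to a double bond. The two rings meet at C1-C2, and on the path we follow here the ring fusion is trans.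

Now we retrace the forecaster's thinking. The forecaster reasoned that the methoxy group would make the diene rich in electrons. It reasoned that the other alkene would remain a plain alkyl-substituted partner with no activating group, and that the orbital gap would be wide. It thought the tether should preorganise the two partners and ease the climb. Coiling the chain out of the reactant's lowest form should cost some energy on top. The forecaster judged the barrier from these considerations.

The forecaster expected the two forming bonds to be unequal. It reasoned that the short tether would hold C1 and C2 close, and that C1-C2 would be the shorter of the two at the saddle point. It argued that the push from the methoxy group would hold C6-C4 back, and that this bond would be clearly the longer one. The forecaster pictured a concerted step with a transition state roughly midway along the path.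

Now we turn to the calculation, and we need its ground rules on the board. Here the level is ωB97M-V/def2-TZVP//B3LYP-D3(BJ)/def2-SVP in the gas phase, energies are told in electronic energy and a barrier is measured from the reactant at its lowest located minimum, save where something else is named. For the climb itself, the calculation gives a barrier that comes to 31.2 kcal/mol in electronic energy above the reactant at its lowest located minimum at ωB97M-V/def2-TZVP//B3LYP-D3(BJ)/def2-SVP in the gas phase. The blind forecast of 26.0 kcal/mol for the barrier in electronic energy above the reactant at its lowest located minimum at ωB97M-V/def2-TZVP//B3LYP-D3(BJ)/def2-SVP in the gas phase proved 5.2 kcal/mol too low. At the far end of the step stands a -29.7 kcal/mol reaction energy in electronic energy between the reactant and the product, each at its lowest located minimum at ωB97M-V/def2-TZVP//B3LYP-D3(BJ)/def2-SVP in the gas phase.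

Next we look at the saddle point itself. The optimised structure has a C1-C2 distance of 2.14 Å at the transition state. The forecast of 2.15 Å for C1-C2 proved 0.01 Å too long, which counts as a hit. The bond that closes the six-membered ring stands at a C6-C4 distance of 2.33 Å. The forecast of 2.45 Å for C6-C4 proved 0.12 Å too long, which counts as a hit. For scale, the path ends with a C1-C2 distance of 1.54 Å at the product end of the path and a C6-C4 distance of 1.57 Å.

We now write a second column beside the distances. By bond order is meant the Wiberg bond order in the IAO basis, by charge the IAO charge, at B3LYP-D3(BJ)/def2-SVP. The two new bonds stand at a C1-C2 bond order of 0.40 at the transition state and a C6-C4 bond order of 0.33. Around the diene the same structure carries a C1-C7 bond order of 1.43, a C7-C9 bond order of 1.41 and a C9-C6 bond order of 1.42, and the alkene partner has a C2-C4 bond order of 1.46. Expressed as progress, C1-C2 has made 41% of its change in bond order, and C6-C4 has made 35% of its change in bond order. The two forming bonds have made 38% of their change in bond order on average.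

The motion across the saddle comes with a single imaginary frequency of 478i cm-1. Of the stretching of the two forming bonds in the imaginary mode, C1-C2 makes up 50%. The path has a single stage. On where the saddle point sits along that path, the blind forecast that the transition state would be central does not hold: this is an early transition state.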